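`COC(=O)C[N+:3](=[CH2:2])[O-:8].CNC(=O)[CH:9]=[CH2:6]`

Start with a ring of five reacting atoms, C2, N3, O8, C9 and C6: this is where the bonds change. Here is the step as drawn: `COC(=O)C[N+:3](=[CH2:2])[O-:8].CNC(=O)[CH:9]=[CH2:6]>>CNC(=O)[C@H:9]1[O:8][N:3](CC(=O)OC)[CH2:2][CH2:6]1`. The step drawn here, read from left to right, is a 1,3-dipolar cycloaddition of a nitrone to an alkene.

What can you read off the drawing? N3 carries a positive formal charge and O8 a negative one, N3 also bears the arm with the ester group, and C9 bears the methylcarbamoyl group. C2-C6 is a new bond, and O8-C9 forms to close the ring. C2-N3 drops to a single bond, and C6-C9 drops to a single bond. This transition state is exo.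

Now the questions. How high is the climb to this saddle point? And what happens to that figure when you leave the bare electronic energy? There is one saddle point here, yet you will meet several numbers for it, so keep track of what each one counts.

To begin, energies are given in electronic energy at ωB97M-V/def2-TZVP//B3LYP-D3(BJ)/def2-SVP in the gas phase and a barrier is counted from the separated molecules, unless something else is named. The calculation gives this step a 6.2 kcal/mol barrier in electronic energy above the separated molecules at ωB97M-V/def2-TZVP//B3LYP-D3(BJ)/def2-SVP in the gas phase.

What about vibrations? Take the zero-point energy next, and you have a 7.7 kcal/mol barrier in electronic energy with zero-point energy above the separated molecules at ωB97M-V/def2-TZVP//B3LYP-D3(BJ)/def2-SVP in the gas phase. And the enthalpy? Here the step shows a 7.0 kcal/mol barrier in enthalpy above the separated molecules at ωB97M-V/def2-TZVP//B3LYP-D3(BJ)/def2-SVP in the gas phase.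

What is a free energy of activation? It is the gap between the saddle point and the starting molecules once thermal motion at a stated temperature and standard state is counted in.

For this step, the free energy brings a 20.2 kcal/mol barrier in free energy (harmonic, 1 atm) above the separated molecules at ωB97M-V/def2-TZVP//B3LYP-D3(BJ)/def2-SVP in the gas phase. With the low modes treated apart, you arrive at a 21.4 kcal/mol barrier in free energy (low modes after Grimme, 1 atm) above the separated molecules at ωB97M-V/def2-TZVP//B3LYP-D3(BJ)/def2-SVP in the gas phase.

And the standard state? Keep the harmonic treatment and move the reference, and you find an 18.3 kcal/mol barrier in free energy (harmonic, 1 M) above the separated molecules at ωB97M-V/def2-TZVP//B3LYP-D3(BJ)/def2-SVP in the gas phase. The same move with the Grimme treatment brings a 19.5 kcal/mol barrier in free energy (low modes after Grimme, 1 M) above the separated molecules at ωB97M-V/def2-TZVP//B3LYP-D3(BJ)/def2-SVP in the gas phase.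

Where does the step lead? The path has a reaction energy that comes to -33.5 kcal/mol in electronic energy between the minima at the two ends of the path at ωB97M-V/def2-TZVP//B3LYP-D3(BJ)/def2-SVP in the gas phase. The geometry method finds a reaction energy that comes to -28.2 kcal/mol in electronic energy between the minima at the two ends of the path at B3LYP-D3(BJ)/def2-SVP in the gas phase.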